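Question: for the hydrogen shift `COC(=O)N[C@H:7]1[CH:1]=[CH:5][CH:8]=[CH:6]1>>COC(=O)N[C:7]1=[CH:1][CH:5]=[CH:8][CH2:6]1`, what numbers can be quoted as the barrier of its one saddle point?

Answer. The bond H7-C7 breaks and the bond H7-C6 forms. H7 leaves C7, the ring carbon that bears the carbamate nitrogen, and arrives at the neighbouring ring carbon C6. The ring has five carbon atoms in `COC(=O)N[CH:7]1[CH:1]=[CH:5][CH:8]=[CH:6]1` and in `COC(=O)N[C:7]1=[CH:1][CH:5]=[CH:8][CH2:6]1` alike. The double bonds move along with the hydrogen: C7-C1 rises to a double bond, C1-C5 drops to a single bond, C5-C8 rises to a double bond, and C8-C6 drops to a single bond. How high is the saddle point of this step, and how does the figure depend on the kind of energy and on the starting point of the count?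

A convention comes before any figure: unless something else is named, an energy here is an electronic energy at ωB97M-V/def2-TZVP on geometries from B3LYP-D3(BJ)/def2-SVP in the gas phase, and a barrier is counted from the reactant at its lowest located minimum. Under it the calculation gives a barrier of 25.5 kcal/mol in electronic energy above the reactant at its lowest located minimum at ωB97M-V/def2-TZVP//B3LYP-D3(BJ)/def2-SVP in the gas phase.

Now the kind of energy is varied. As for the vibrational ground level, going from electronic energy to electronic energy with zero-point energy at B3LYP-D3(BJ)/def2-SVP in the gas phase lowers the barrier, counted from the reactant at its lowest located minimum, by 2.5 kcal/mol. This leaves a barrier of 23.0 kcal/mol in electronic energy with zero-point energy above the reactant at its lowest located minimum at ωB97M-V/def2-TZVP//B3LYP-D3(BJ)/def2-SVP in the gas phase. With the thermal terms the computed value is a barrier of 22.9 kcal/mol in enthalpy above the reactant at its lowest located minimum at ωB97M-V/def2-TZVP//B3LYP-D3(BJ)/def2-SVP in the gas phase. The harmonic treatment then yields a barrier of 22.9 kcal/mol in free energy (harmonic, 1 atm) above the reactant at its lowest located minimum at ωB97M-V/def2-TZVP//B3LYP-D3(BJ)/def2-SVP in the gas phase.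

In the treatment of low modes after Grimme, the entropy of each vibration lies between that of a harmonic oscillator and that of a free rotor, closer to the rotor the softer the vibration is, while zero-point energy and enthalpy stay harmonic. For this step it results in a barrier of 23.0 kcal/mol in free energy (low modes after Grimme, 1 atm) above the reactant at its lowest located minimum at ωB97M-V/def2-TZVP//B3LYP-D3(BJ)/def2-SVP in the gas phase. What does the other standard state give? There the step has a barrier of 23.0 kcal/mol in free energy (low modes after Grimme, 1 M) above the reactant at its lowest located minimum at ωB97M-V/def2-TZVP//B3LYP-D3(BJ)/def2-SVP in the gas phase.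

Finally the starting point of the count. The path from the saddle point ends on the reactant side in a minimum of its own, and from there the step has a barrier of 25.5 kcal/mol in electronic energy above the minimum at the reactant end of the path at ωB97M-V/def2-TZVP//B3LYP-D3(BJ)/def2-SVP in the gas phase.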